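I start with the drawing: `C[C:3](C)=[O+:1][O-:8].COc1cccc([SH:7])c1>>COc1cccc([S:7][C:3](C)(C)[O:1][OH:8])c1`. C3 carries two methyl groups and is double-bonded to O1, which bears a formal plus charge. O1 is joined to O8, which bears a formal minus charge. On the other side, S7 sits on a benzene ring, a methoxy group stands meta to it, and H7 sits on S7. As drawn, from left to right, this step is an addition of the S-H bond of a single thiol molecule across a carbonyl oxide, computed in the gas phase. Partner A is `C[C:3](C)=[O+:1][O-:8]`, which bears O1, C3 and O8, and partner B is `COc1cccc([SH:7])c1`, which bears H7 and S7.

Now the bonds. C3-S7 forms. O8-H7 forms. S7-H7 breaks. C3-O1 drops to a single bond. That leaves me with questions. Is there a stop on the way? How far has each bond come at the saddle point? Does H7 leave S7 and reach O8 in one smooth move? Which partner pays more to bend into shape? How high is the climb, and where does it end?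

I take the stop question now. The path has a single stage.

Next, the geometry. The optimised saddle point has C3-S7 at 2.71 Å and O8-H7 at 1.49 Å and S7-H7 at 1.48 Å at the transition state. My yardsticks are S7-H7 measuring 1.37 Å at the reactant end of the path, C3-S7 measuring 1.89 Å at the product end of the path and O8-H7 measuring 0.99 Å.

I want progress in numbers. The charges are IAO charges and the bond orders are of Wiberg's kind, in the IAO basis, at B3LYP-D3(BJ)/def2-SVP. C3-S7 has made 22% of its change in bond order at the transition state. O8-H7 has made 25% of its change in bond order. S7-H7 has made 23% of its change in bond order. Overall, on average the three forming and breaking bonds stand at 23% of their change in bond order, and this is an early transition state.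

Now H7 in transit. Along the path O8-H7 and S7-H7 change together, and at the transition state, O8-H7 and S7-H7 are about equally far along.

Energies next. The level is ωB97M-V/def2-TZVP//B3LYP-D3(BJ)/def2-SVP in the gas phase, the energies are given in electronic energy and a barrier is counted from the complex of the two partners, unless something else is named. The climb comes out as a 5.8 kcal/mol barrier at ωB97M-V/def2-TZVP//B3LYP-D3(BJ)/def2-SVP in the gas phase, in electronic energy, above the complex of the two partners.

I turn to the cost of bending. The electronic distortion energy of partner A at B3LYP-D3(BJ)/def2-SVP in the gas phase, 9.4 kcal/mol, is larger than that of partner B, 4.6 kcal/mol. Opposite those costs stands an electronic interaction energy of -26.8 kcal/mol between the two distorted partners at the transition state at B3LYP-D3(BJ)/def2-SVP in the gas phase.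

Last, I look at the far end of the path. The step closes with a reaction energy of -31.4 kcal/mol at ωB97M-V/def2-TZVP//B3LYP-D3(BJ)/def2-SVP in the gas phase, in electronic energy, between the minima at the two ends of the path.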